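The question is which bonds change in the reaction `CC(=O)[N-:5][N+:4](C)=[CH2:2].CC(=O)O[CH:9]=[CH2:3]>>CC(=O)O[C@@H:9]1[N:5](C(C)=O)[N:4](C)[CH2:2][CH2:3]1`, and how high the barrier of this step is.

C2-C3 forms and N5-C9 forms: these are the two new bonds. No bond breaks. C2-N4 drops to a single bond, and C3-C9 drops to a single bond.

The structures show where these changes take place. One partner holds a chain of three atoms, C2, N4 and N5. C2 is a methylene end, double-bonded to N4. N4 carries a positive formal charge and a methyl group. N5, joined to N4 by a single bond, carries a negative formal charge and an acetyl group. The other partner is vinyl acetate. C3 is its methylene end, and C9 is the alkene carbon that bears the acetate oxygen and one hydrogen.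

The two ends of the chain, C2 and N5, are the atoms that take up new neighbours, and N4 in the middle gains no new bond of its own. As drawn, the methylene end C2 meets the methylene end C3, and N5 meets C9, the carbon with the acetate oxygen. The acetate group therefore ends up on a ring carbon next to nitrogen.

The five atoms C2, N4, N5, C9 and C3 make up a five-membered ring in the product. N4 and N5 are neighbours in that ring, and neither carries a formal charge there. N4 keeps its methyl group and N5 keeps its acetyl group. C9 stands between N5 and C3, carries the acetate oxygen and is a stereocentre as drawn. C2 and C3 are two methylene groups in a row between N4 and C9.

This step passes through a saddle point of endo shape. How high is its barrier?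

Energies are electronic, at B3LYP-D3(BJ)/def2-SVP; the barrier is counted from the complex of the two partners; each number in a solvent rests on single points at the gas-phase geometries and is set against the gas phase; 0.5 kcal/mol or less counts as about the same.

The calculation finds a barrier of 12.4 kcal/mol in the gas phase for this ring closure.

Acetonitrile lowers the barrier by 0.3 kcal/mol in the conductor-like model and lowers it by 0.5 kcal/mol in SMD: both count as about the same as in the gas phase.

Toluene lowers the barrier by 0.2 kcal/mol in the conductor-like model and lowers it by 0.7 kcal/mol in SMD: the first counts as about the same as in the gas phase.

In the conductor-like model the barrier comes out about the same in acetonitrile and in toluene: 0.1 kcal/mol apart.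

By charge is meant the IAO charge.

The labelled atoms are C2, C3, N4, N5 and C9 as drawn: C2-C3 forms, N5-C9 forms, C2-N4 drops to a single bond and C3-C9 drops to a single bond.

The labelled atoms bear 0.14 e less charge, whatever its sign, at the transition state than at the reactant end of the path.

Take 100 steps computed alike whose labelled atoms bear over 0.10 e less charge, signs aside, at the transition state: acetonitrile in the conductor-like model lowers the barrier in 31 of them, leaves it about the same in 36 and raises it in 33; this step is among the 36 with about the same barrier; in SMD acetonitrile leaves this step's barrier about the same.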